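`C[C:6](O)=[O:8].O=[C:9]([OH:5])[CH3:3]`

C3-C6 has to form and H5-O8 has to form, while C9-C3 has to break and O5-H5 has to break. The reaction is `C[C:6](O)=[O:8].O=[C:9]([OH:5])[CH3:3]>>C[C:6](O)([OH:8])[CH3:3].O=[C:9]=[O:5]`. A class here gathers steps in which the same bonds change; in this step a carbon-carbon bond forms, a hydrogen-oxygen bond forms, a carbon-carbon bond breaks, a hydrogen-oxygen bond breaks, a carbon-oxygen single bond becomes a double bond and a carbon-oxygen double bond becomes a single bond; its fellow members are steps that start from two molecules, from a public data set, recomputed here. Of a structure only the changing bonds, and which of them have an atom in common, decide on membership; 10 non-hydrogen atoms is the largest member's size.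

What are the two molecules? Both are acetic acid, and only the labels tell them apart. In the first, C6 is the carboxyl carbon: it bears a methyl group and a hydroxyl group, and O8 is its doubly bonded oxygen. In the second, C9 is the carboxyl carbon: it bears the methyl carbon C3, a doubly bonded oxygen without a label, and the hydroxyl oxygen O5, which carries H5.

What does the second molecule give up? C9-C3 breaks and O5-H5 breaks. C9-O5 rises to a double bond, and C9 ends as the centre of carbon dioxide, `O=C=O`.

Where do the methyl group and the hydrogen go? C3 forms its new bond to C6, and H5 forms its new bond to O8, while C6-O8 drops to a single bond. At the saddle point the reacting atoms form a ring of six atoms: C3, C6, O8, H5, O5 and C9.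

What is new in the product? In `C[C:6]([CH3:3])(O)[OH:8]`, C6 bears two methyl groups, C3 among them, and two hydroxyl groups, one of them O8 with the former H5.

Electronic energies in the gas phase, barriers from the separated molecules; both levels on geometries from B3LYP-D3(BJ)/def2-SVP.

+7.5 kcal/mol: by so much this step's barrier moves from B3LYP-D3(BJ)/def2-SVP, 60.4 kcal/mol, to ωB97M-V/def2-TZVP, 67.9 kcal/mol. That move has a median of +9.9 kcal/mol in its class (119 steps computed alike) and runs from +7.4 kcal/mol to +12.7 kcal/mol in eight of ten: this step lies inside that span. With the median of the class added, the barrier at B3LYP-D3(BJ)/def2-SVP met the one at ωB97M-V/def2-TZVP within 2.8 kcal/mol in eight of ten or more of the counted steps; the same sum and allowance serve for a next step computed alike. With nothing added this step's barriers at B3LYP-D3(BJ)/def2-SVP and at ωB97M-V/def2-TZVP lie 7.5 kcal/mol apart; with the median added the sum reads 70.3 kcal/mol and misses by 2.4 kcal/mol: within the allowance. This step is itself among the 119 steps counted.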